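`Cl[C:3]#[N+:7][O-:4].CC(C)(C)C(=O)[CH:8]=[CH2:6]>>CC(C)(C)C(=O)[C@H:8]1[C:3](Cl)=[N:7][O:4][CH2:6]1`

`[CH:3]#[N+:7][O-:4].CC(C)(C)C(=O)[CH:8]=[CH2:6]>>CC(C)(C)C(=O)[C@@H:8]1[CH:3]=[N:7][O:4][CH2:6]1`

Read from left to right, both reactions drawn here are of one class: each is a 1,3-dipolar cycloaddition of a nitrile oxide to an alkene.

Same in the chloro member and the hydrogen member: the alkene partner, a vinyl ketone. Its carbonyl carbon carries a tert-butyl group on one side and C8 on the other; C8 has one hydrogen and a double bond to C6, the terminal methylene carbon. The second partner in each reaction is a nitrile oxide, the chain C3, N7, O4, drawn with a triple bond C3-N7, a formal plus charge on N7 and a formal minus charge on O4.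

The bond changes as drawn are the same for both: C3-C8 forms and O4-C6 forms, and no drawn bond breaks. C8-C6 drops to a single bond and C3-N7 drops to a double bond.

The one group that is changed sits on C3: a chlorine atom in the chloro member, a hydrogen atom in the hydrogen member. C3 gains a bond, which puts the group directly on a reacting atom.

Each product is a neutral five-membered ring running C3, N7, O4, C6, C8. The ketone stays on C8, and the chlorine or hydrogen stays on C3.

Both members' barriers are counted from the separated molecules; both levels are asked on one set of geometries, optimised at B3LYP-D3(BJ)/def2-SVP; the numbers compared are electronic energies in the gas phase; a gap is called only where it is larger than 1.0 kcal/mol.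

At B3LYP-D3(BJ)/def2-SVP, the chloro member has a barrier of 3.2 kcal/mol and the hydrogen member one of 8.8 kcal/mol: the two lie 5.6 kcal/mol apart, and the chloro member has the lower barrier.

At ωB97M-V/def2-TZVP one finds a barrier of 8.2 kcal/mol for the chloro member and of 12.8 kcal/mol for the hydrogen member; the chloro member's is the lower by 4.6 kcal/mol.

The chloro member's barrier moves by +5.0 kcal/mol from B3LYP-D3(BJ)/def2-SVP to ωB97M-V/def2-TZVP, the hydrogen member's by +4.0 kcal/mol; the hydrogen member's barrier less the chloro member's makes a gap of +5.6 kcal/mol before the change and of +4.6 kcal/mol after, a move of 1.0 kcal/mol.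

Among 781 counted pairs that 884 reactions of the class form, the same change of level moves a barrier by 4.8 kcal/mol in the median and a pair's gap by 0.3 kcal/mol, sizes without sign; eight of ten gaps move by 0.6 kcal/mol or less; 445 of the pairs have a gap that is called at B3LYP-D3(BJ)/def2-SVP: at ωB97M-V/def2-TZVP the order is kept in 409 of these, turned round in none and too close to call in 36; this pair is one of those counted.

If a further pair of this class is in question, the gap at ωB97M-V/def2-TZVP is usually found within 0.6 kcal/mol of the gap at B3LYP-D3(BJ)/def2-SVP; the barriers themselves move at least twice as far: 4.8 kcal/mol in the median against 0.3 kcal/mol; the 0.6 kcal/mol comes from the spread of the gaps' moves and holds nothing of the error of either level.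

For this pair the gap's move is 1.0 kcal/mol: beyond the 0.6 kcal/mol of eight in ten; the pair's order holds: the chloro member has the lower barrier at B3LYP-D3(BJ)/def2-SVP and at ωB97M-V/def2-TZVP.

How often such an estimate holds was counted on some computed cases of the class; for further cases it may hold less often.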